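`N#C[C:1]([CH:6]=[CH2:9])=[CH2:8].CO/[CH:4]=[CH:2]/C#N`

The ring in which the bonds change holds six reacting atoms at the saddle point: C1, C6, C9, C4, C2 and C8. They belong to two molecules, and the drawn reaction is `N#C[C:1]([CH:6]=[CH2:9])=[CH2:8].CO/[CH:4]=[CH:2]/C#N>>CO[C@@H:4]1[CH2:9][CH:6]=[C:1](C#N)[CH2:8][C@H:2]1C#N`. As drawn, from left to right, this step is a Diels-Alder reaction.

Which bonds have to change? In `[CH2:9]=[CH:6][C:1](=[CH2:8])C#N` the cyano group stands on C1, which carries the methylene end C8, while C6 carries the methylene end C9. In `CO/[CH:4]=[CH:2]/C#N` the methoxy group stands on C4 and a cyano group on C2. C9-C4 and C8-C2 form. C6-C1 rises to a double bond. C9-C6, C1-C8 and C4-C2 each drop to a single bond. The product `CO[C@@H:4]1[CH2:9][CH:6]=[C:1](C#N)[CH2:8][C@H:2]1C#N` is a ring of six carbon atoms with its double bond between C6 and C1.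

What shape does the saddle point have? It is endo, the reference group being the cyano group on C2. The saddle point and the minima on both sides were optimised at B3LYP-D3(BJ)/def2-SVP in gas phase. The levels M06-2X/6-31G(d) and PBE0-D3(BJ)/def2-TZVP are single points on those geometries.

That leaves the energies open. How high is the barrier at the level of the geometry, and what does each single point do to that number? Energies are given in electronic energy at B3LYP-D3(BJ)/def2-SVP in the gas phase and a barrier is counted from the separated molecules, unless something else is named.

What does a single point at M06-2X/6-31G(d) do to the barrier? With B3LYP-D3(BJ)/def2-SVP as the reference, M06-2X/6-31G(d)//B3LYP-D3(BJ)/def2-SVP gives a barrier, counted from the separated molecules, that is 2.7 kcal/mol higher, in electronic energy in the gas phase.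

And a single point at PBE0-D3(BJ)/def2-TZVP? With B3LYP-D3(BJ)/def2-SVP as the reference, PBE0-D3(BJ)/def2-TZVP//B3LYP-D3(BJ)/def2-SVP moves the barrier, counted from the separated molecules, by no more than 0.8 kcal/mol, in electronic energy in the gas phase: the two values count as about the same.

With both shifts told, what are the barriers themselves? In the calculation, the barrier in electronic energy above the separated molecules in the gas phase, always with the saddle point and the minima on both sides as optimised at B3LYP-D3(BJ)/def2-SVP, comes to 18.0 kcal/mol at B3LYP-D3(BJ)/def2-SVP, 20.7 kcal/mol at M06-2X/6-31G(d) and 18.8 kcal/mol at PBE0-D3(BJ)/def2-TZVP.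

Now the step as a whole: what energy separates reactants and product? The optimised structures carry a reaction energy of -39.9 kcal/mol between the separate, relaxed molecules of the two sides, in electronic energy at B3LYP-D3(BJ)/def2-SVP in the gas phase. The first single point gives a reaction energy of -45.8 kcal/mol between the separate, relaxed molecules of the two sides, in electronic energy at M06-2X/6-31G(d)//B3LYP-D3(BJ)/def2-SVP in the gas phase. The second gives a reaction energy of -43.9 kcal/mol between the separate, relaxed molecules of the two sides, in electronic energy at PBE0-D3(BJ)/def2-TZVP//B3LYP-D3(BJ)/def2-SVP in the gas phase.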